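`C[CH:2](O)/[CH:7]=[CH:1]\N`

Which bonds have to be made and which broken among C1, C2, C7 and H2 can be read off the drawing: `C[CH:2](O)/[CH:7]=[CH:1]\N>>C[C:2]1(O)[CH:1](N)[CH2:7]1`. What changes in this step is this: a carbon-carbon bond forms, a carbon-hydrogen bond forms, a carbon-hydrogen bond breaks and a carbon-carbon double bond becomes a single bond; the class of this step holds steps that start from one molecule, taken from a public data set and computed anew, that share one pattern of such changes with it. For the class it counts which bonds change and which of them share an atom, nothing else in the molecule; no member has more than 9 non-hydrogen atoms.

The starting material is an open chain of four carbons, an allylic alcohol with an amino group on the other end of its double bond. C2 is the alcohol carbon: it bears a methyl group, a hydroxyl group and H2, and a single bond joins it to C7. C7 and C1 are the two carbons of the double bond. C7 bears one hydrogen besides its link to C2, and C1 bears one hydrogen and the amino group. The amino group and C2 are drawn cis across that double bond. On the hydrogen side, C2-H2 breaks and C7-H2 forms. On the carbon side, C2-C1 forms and C7-C1 drops to a single bond. At the saddle point the reacting atoms C2, H2, C7 and C1 make up a ring of four atoms. The product is a cyclopropane, with C2, C7 and C1 as its three-membered ring. In it C2 bears the methyl and hydroxyl groups, C1 bears the amino group and one hydrogen, and C7 is a ring methylene carrying the former H2 and the hydrogen it already had.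

B3LYP-D3(BJ)/def2-SVP, gas phase, for energies, geometries and harmonic frequencies alike; in this class one molecule passes through the saddle point, and both barriers count from the minimum at the reactant end of the path. A barrier with zero-point energy is the electronic barrier plus the change in the energy that vibrations retain at absolute zero. -2.5 kcal/mol: that is the correction of this step, whose barrier is 81.0 kcal/mol in electronic energy and 78.5 kcal/mol with zero-point energy. Over 53 counted steps of the class: a median correction of -3.5 kcal/mol, -4.1 kcal/mol to -2.7 kcal/mol for four in five; this step's correction lies over that range. An estimate for a further step of the class: its electronic barrier with 3.5 kcal/mol taken off, give or take 0.8 kcal/mol; at least four counted steps in five bear that out. What the median correction gives here, 77.5 kcal/mol, misses the computed 78.5 kcal/mol by 1.0 kcal/mol: outside the margin.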